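Read from the structures as drawn, `C[C:6](=[O:2])[CH:10]=[C:1]=[O:7].c1csc([C:3]#[CH:4])c1>>C[c:6]1[o:2][cH:4][c:3](-c2cccs2)[c:1](=[O:7])[cH:10]1` has a methyl group on the carbonyl carbon C6 of one molecule and a thiophene ring on the alkyne carbon C3 of the other. As drawn, from left to right, this step is a [4+2] cycloaddition of an alpha-oxoketene with an alkyne to a 4H-pyran-4-one. The first molecule holds two units joined through C10, a carbon that bears one hydrogen: a ketone, with O2 on C6, and a ketene, whose carbon C1 bears O7. The second molecule is a terminal alkyne, with its end carbon C4 bearing a hydrogen. The product side has one molecule, with a six-membered ring of five carbons and one oxygen. Two bonds are new: O2-C4 joins the ketone oxygen to the end carbon of the alkyne, and C1-C3 joins the ketene carbon to the alkyne carbon that bears the thiophene ring. No bond breaks. O2-C6 drops to a single bond, and C10-C1 drops to a single bond. C4-C3, a triple bond on the left, is a double bond on the right. C6-C10 rises to a double bond. Of the four atoms that take a new bond, C4 alone carries a hydrogen. The methyl group on C6 stands one bond from O2, and the carbonyl at C1 stands one bond from C3. Everything here is at B3LYP-D3(BJ)/def2-SVP in the gas phase, the geometries and harmonic frequencies too; in this class two molecules become one; each reaction energy is the difference between the separate, relaxed molecules of the two sides: what the product side has, less what the reactant side has. In electronic energy the reaction energy is -63.3 kcal/mol, with zero-point energy -57.5 kcal/mol: this step's correction comes to +5.8 kcal/mol. Every vibration keeps some energy even at absolute zero, its zero-point energy; two molecules end as one, so free motion has turned into further vibrations, and the product side holds more zero-point energy. Whatever the class, over 22,029 computed steps in which two molecules become one, the largest with 28 non-hydrogen atoms, +4.5 kcal/mol is the median correction, and from +3.4 kcal/mol to +5.6 kcal/mol lie four in five; for a similar step of a class not counted here: add 4.5 kcal/mol to its electronic reaction energy; margin 1.1 kcal/mol. That margin comes from the classes counted, most of them cycloadditions, and holds less often outside them. Among 277 counted steps of this class the median correction is +5.6 kcal/mol; +5.1 kcal/mol to +6.2 kcal/mol holds four in five; this step lies inside that range. For a further step of the class: add 5.6 kcal/mol to its electronic reaction energy to obtain the one with zero-point energy; margin 0.6 kcal/mol (how far that range reaches from its median); a margin here is on the correction alone, not on the reaction energy's own accuracy. On this step the coarser rule gives -58.8 kcal/mol against -57.5 kcal/mol computed: 1.3 kcal/mol apart, outside the coarser rule's margin of 1.1 kcal/mol. With the class's median instead, -63.3 kcal/mol plus 5.6 kcal/mol makes -57.7 kcal/mol, 0.2 kcal/mol away from the computed -57.5 kcal/mol, inside the class's margin of 0.6 kcal/mol; of the two the class's rule lands nearer. On the same geometries the more reliable ωB97M-V/def2-TZVP gives this step an electronic reaction energy of -55.7 kcal/mol.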